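The first reaction is `CN[CH:3]1[O:11][CH:4]1N>>CN[C:3](=[O:11])[CH2:4]N`, and the second reaction is `N=[C:5]=[CH:6]/[CH:8]=[CH:7]/N>>[H]/N=[C:5]1\[CH:6]=[CH:8][CH:7]1N`. Both drawings get checked here atom by atom, and every claim about them can be recounted by anyone with a pencil.

Take the first reaction and ask what really goes in. One small molecule does, with six heavy atoms: three carbons, two nitrogens and one oxygen. Its core is an epoxide, a ring of three atoms. C3, C4 and O11 make up that ring. Each ring carbon carries one group and one hydrogen. C3 has the methylamino group and H3. C4 has the amino group and a hydrogen of its own. A count of the bonds to hydrogen is worth doing at once: three on the methyl group, one on the nitrogen of the methylamino group, two on the amino group and one on each ring carbon, eight in all.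

Now the changes, taken one bond at a time, with nothing assumed. C3-H3 breaks. C4-H3 forms. The hydrogen H3 moves across to the neighbouring ring carbon, and it stays in the molecule. C4-O11 breaks, and the ring opens. C3-O11 rises to a double bond. Two bonds break, one forms and one changes its order, all in one reaction step. The bond between the two carbons remains throughout.

What stands on the right that was absent on the left? An amide. C3 now carries O11 as a carbonyl oxygen and keeps the methylamino nitrogen. C4 has become a methylene carbon with the amino group on it, and H3 is one of its two hydrogens. The ring is gone, and a double bond has arrived. A sceptic recounts the bonds to hydrogen here as well: three on the methyl group, one on the amide nitrogen, two on the methylene carbon and two on the amino group, which comes to eight again. At the transition state the reacting atoms form a ring of four atoms.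

Each barrier is counted from the minimum at the reactant end of the path; all stand at ωB97M-V/def2-TZVP on geometries from B3LYP-D3(BJ)/def2-SVP in the gas phase. A frequency calculation at B3LYP-D3(BJ)/def2-SVP gives the zero-point and thermal terms; the temperature is 298.15 K. The first reaction's barrier in kcal/mol: electronic energy 32.1; with zero-point energy 29.3; enthalpy 29.2; free energy (harmonic, 1 atm) 29.4; free energy (low modes after Grimme, 1 M) 29.2.

The second reaction starts from an open chain, again one molecule with six heavy atoms, here four carbons and two nitrogens, and it contains no oxygen. Read along the chain from one end. A nitrogen with one hydrogen is joined by a double bond to C5. C5 has another double bond, to C6, and those two double bonds in a row make a ketenimine. C6 carries a hydrogen and a single bond to C8. C8 carries a hydrogen and a double bond to C7. C7 carries a hydrogen and the amino group, at the other end of the chain.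

What changes? C7-C5 forms, and the two ends of the carbon chain join. A ring closes with four atoms in it, all of them carbon: C5, C6, C8 and C7. C7-C8 drops to a single bond. C8-C6 rises to a double bond. C6-C5 drops to a single bond. One bond forms, three change their order, and no bond breaks. Every hydrogen stays on the atom that carried it at the start. On the right stands a ring of four carbons with one double bond inside it, C8-C6. C5 keeps its double bond to the nitrogen, now an imine outside the ring. C7 has the amino group, its hydrogen and two ring neighbours, four single bonds in all. The count of double bonds goes from three to two, and the bonds to hydrogen stay at six. Here too the reacting atoms form a ring of four atoms at the transition state.

The barrier of the second reaction, kind by kind, in kcal/mol: 30.9 (electronic energy), 30.3 (with zero-point energy), 29.7 (enthalpy), 31.4 (free energy, harmonic, 1 atm), 31.1 (free energy, low modes after Grimme, 1 M).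

Each drawing has one molecule on its left and one molecule on its right. From 1 atm to 1 M neither free-energy barrier moves: in each reaction one species becomes one saddle point. What is left of the last step once the standard state is set aside, -0.2 in the first reaction and -0.3 kcal/mol in the second, is the low modes' treatment after Grimme.

Go back to the drawings and line them up. Both have six heavy atoms and two nitrogens, and both keep an amino group on a carbon at the changing bonds. In the first reaction a ring of three atoms opens and a carbonyl group appears; in the second reaction a ring of four atoms closes and the chain's ketenimine is gone. The first reaction has a carbon-oxygen bond and a bond to hydrogen that break; the second reaction breaks nothing and forms a carbon-carbon bond. The first reaction ends with one double bond where it began with none; the second reaction ends with one double bond fewer than it began with. Other things separate them too: an oxygen in one, a chain of two double bonds in a row in the other. Laid side by side, the two part on a point anyone can verify by counting: one or more of the bonds that form or break in the first reaction end at a hydrogen atom, in the second reaction none does; both start from one molecule and end as one; the two are paired because their electronic barriers lie within 5.0 kcal/mol, their heavy atoms within three, they share no molecule and are not of one class.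

In electronic energy the first reaction's barrier is the higher by 1.2 kcal/mol; in free energy (low modes after Grimme, 1 M) the second reaction's is, by 1.9 kcal/mol: the order has turned round. Step by step, the first reaction's barrier less the second's changes by -2.2 with zero-point energy, by +0.5 on the way to enthalpy, by -1.5 on the way to free energy and by +0.1 kcal/mol in the last step: together -3.1 kcal/mol, from +1.2 kcal/mol in electronic energy to -1.9 kcal/mol in free energy (low modes after Grimme, 1 M); a plus raises the first reaction's barrier against the second's. Of the four steps zero-point energy moves the gap most; that step leads in 74 of every 100 pairs of this kind (a hydrogen at the changing bonds in one reaction alone; both from one molecule to one) drawn as this one is, computed alike, in which one step leads at all. Zero-point energy shifts the first reaction's barrier by -2.8 and the second reaction's by -0.6 kcal/mol; 2.2 kcal/mol lies between the two steps, and the lower one is the first reaction's.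

C3-H3 sits on the ring carbon that carries the methylamino group, in the drawn epoxide. In the optimised structures, the first reaction has eight modes above 2,500 cm-1 in the reactant and seven at the saddle point; the second has six and six; in both the first count equals the number of bonds to hydrogen atoms; C3-H3, the one bond to hydrogen that breaks in the first reaction, stands beside one such mode that is missing at its saddle point; the second reaction has no bond to hydrogen that breaks and keeps every such mode. Both drawings have hydrogens on carbon and on nitrogen alike: of the two zero-point steps the modes above 2,500 cm-1 give -4.9 in the first reaction and 0.0 kcal/mol in the second, 4.9 kcal/mol apart, the lower in the first reaction; all other modes together give +2.1 in the first and -0.6 kcal/mol in the second. For the pair at hand, a ring opening that moves a hydrogen set beside a ring closure that keeps every hydrogen in place, the zero-point step is the lower where a hydrogen is among the atoms whose bonds form or break, as in 79 of 100 pairs of this kind; here every pair of the kind is counted, whichever step leads, and only the two zero-point steps are compared. The modes above 2,500 cm-1 are the stretches of the bonds to hydrogen; in the first reaction the hydrogen whose bond breaks has no such stretch at the saddle point, and that stretch's zero-point energy comes off the barrier; all other modes together take back 2.7 kcal/mol of the 4.9 kcal/mol that the modes above 2,500 cm-1 put between the two zero-point steps.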